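`N/[CH:4]=[CH:5]\[CH:1]=[CH2:8].O=[CH:6]O`

Let us start today with a ring, the ring of six atoms in which every bond change of this reaction takes place. Trace it with me: C4, C5, C1, C8, H6, C6, and back to C4. Four of these atoms belong to the aminodiene `N/[CH:4]=[CH:5]\[CH:1]=[CH2:8]`, where the amino group stands on C4 and C8 is the methylene end. The other two belong to formic acid, `O=[CH:6]O`, where H6 is the hydrogen on the carbonyl carbon C6.

What has to happen to reach the product `N[CH:4]([C:6](=O)O)/[CH:5]=[CH:1]\[CH3:8]`? Read it off the drawings. C6-H6 breaks. C8-H6 forms, and C8 becomes a methyl carbon. C4-C6 forms, and the carboxyl group ends up on the carbon that bears the amino group. Inside the carbon chain, C4-C5 drops to a single bond, C5-C1 rises to a double bond, and C8-C1 drops to a single bond.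

That leaves you with questions that the drawings do not answer. Where on the path does the transition state lie? How high is it? Do the bonds change in one go or in separate stages? And how does the hydrogen stand between its two carbons at the top?

Two conventions, and then we walk. On the bonds: by bond order is meant the Wiberg bond order in the IAO basis. On the energies: barriers are counted from the complex of the two partners; unless something else is named they are given in electronic energy, in the gas phase, at B3LYP-D3(BJ)/def2-SVP.

Now set out from the reactant end and keep your eye on H6 and on the gap between C4 and C6. In the calculation, at 23% of the stretch of the path in which the bonds change the electronic energy at B3LYP-D3(BJ)/def2-SVP in the gas phase is 29.5 kcal/mol above the complex of the two partners, with C8-H6 at 1.72 Å (bond order 0.11), C4-C6 at 2.34 Å (0.10), C6-H6 at 1.11 Å (0.79).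

Where does the top come? The computed path has a clear place for it: the transition state comes at 45% of the stretch of the path in which the bonds change. And how is that position to be judged? Here, judged by how far the bond changes have come, the transition state is central.

How high is that top? The saddle point stands at a barrier of 42.4 kcal/mol in electronic energy above the complex of the two partners at B3LYP-D3(BJ)/def2-SVP in the gas phase. On the same geometry, the second method yields a barrier of 46.8 kcal/mol in electronic energy above the complex of the two partners at ωB97M-V/def2-TZVP//B3LYP-D3(BJ)/def2-SVP in the gas phase.

What about the hydrogen, which has one carbon to leave and one to reach? On this the result is plain: at the transition state, C6-H6 and C8-H6 are about equally far along.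

One go or several? As for the shape of the whole stretch, along the path the bonds change in one stage.

Now walk on to the product end. Look at the methyl group on C8, at the distance from H6 back to C6, and above all at the carbon-carbon link that ties the carboxyl group to C4. Close to the end of the walk, at 96% of the stretch of the path in which the bonds change the electronic energy at B3LYP-D3(BJ)/def2-SVP in the gas phase is 4.4 kcal/mol above the complex of the two partners, with C8-H6 at 1.10 Å (bond order 0.92), C4-C6 at 1.76 Å (0.81), C6-H6 at 2.06 Å (0.03).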